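Note to self: read the drawing first. The 4-chlorophenyl case as drawn: `Clc1ccc([N:4]=[N+:2]=[N-:7])cc1.N#C[C:5]#[C:3]C#N>>N#C[c:5]1[n:4](-c2ccc(Cl)cc2)[n:2][n:7][c:3]1C#N`. The ethyl case: `CC[N:4]=[N+:2]=[N-:7].N#C[C:5]#[C:3]C#N>>CC[n:4]1[n:2][n:7][c:3](C#N)[c:5]1C#N`. The alkyne `N#C[C:5]#[C:3]C#N` is common to both and has a cyano group on each of C5 and C3. The azides are `[N-:7]=[N+:2]=[N:4]c1ccc(Cl)cc1` and `CC[N:4]=[N+:2]=[N-:7]`, and the one thing that changes is the group on N4. That group sits directly on a reacting atom: N4-C5 forms there. N7-C3 forms at the opposite end of the azide, so a new ring closes. The product `N#Cc1nnn(-c2ccc(Cl)cc2)c1C#N` keeps both cyano groups and the 4-chlorophenyl group on a five-membered ring.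

The forecaster pictured the azide feeding its occupied orbital into the empty orbital of the alkyne. It reasoned that the aryl ring would conjugate with the azide and push that orbital up. It thought the para chlorine would pull a bit of that back. The ethyl group should raise the orbital somewhat, with no conjugation on offer. The forecaster expected a slightly larger distortion cost for the aryl azide, and it judged that the orbital benefit would outweigh that penalty. The forecaster concluded that the 4-chlorophenyl member would have the lower barrier, and it guessed a size for the gap.

Now the energies: here the level is ωB97M-V/def2-TZVP//B3LYP-D3(BJ)/def2-SVP in the gas phase, energies are told in electronic energy and a barrier is measured from the separated molecules, save where something else is named. The blind forecast that the 4-chlorophenyl member would have the lower barrier does not hold: the barrier in electronic energy above the separated molecules at ωB97M-V/def2-TZVP//B3LYP-D3(BJ)/def2-SVP in the gas phase for the 4-chlorophenyl member, 16.5 kcal/mol, is higher than that for the ethyl member, 13.2 kcal/mol. On the size of the gap, the blind forecast of 1.5 kcal/mol for the gap by which the 4-chlorophenyl member would lie below the other, both barriers taken in electronic energy above the separated molecules at ωB97M-V/def2-TZVP//B3LYP-D3(BJ)/def2-SVP in the gas phase, came out 4.8 kcal/mol too large. Going from the ethyl azide to the 4-chlorophenyl azide, the barrier in electronic energy above the separated molecules at ωB97M-V/def2-TZVP//B3LYP-D3(BJ)/def2-SVP in the gas phase of the 4-chlorophenyl member lies 3.3 kcal/mol above that of the ethyl member.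

Next, the two transition states. The bond orders are of Wiberg's kind, in the IAO basis, at B3LYP-D3(BJ)/def2-SVP. As for where each one sits on its path, the transition state is early in both members. The bond to ask about is N4-C5, on the atom that bears the group, and then N7-C3 at the opposite end of the azide. The two members are about the same in the mean share of their change in bond order that the two forming bonds have made, the share of its change in bond order that N4-C5 has made and the share of its change in bond order that N7-C3 has made, all at the transition state. Within the 4-chlorophenyl member, at the transition state of the 4-chlorophenyl member, N4-C5 and N7-C3 are about equally far along. On how evenly the two bonds change, the synchronicity at the transition state of the ethyl member, 0.87, is smaller than that at the transition state of the 4-chlorophenyl member, 0.98.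

Then the end of the path, where the product stands: the reaction energy in electronic energy between the separate, relaxed molecules of the two sides at ωB97M-V/def2-TZVP//B3LYP-D3(BJ)/def2-SVP in the gas phase for the ethyl member, -77.2 kcal/mol, is lower than that for the 4-chlorophenyl member, -70.8 kcal/mol. Back at the level of the geometries, the barrier in electronic energy above the separated molecules at B3LYP-D3(BJ)/def2-SVP in the gas phase for the ethyl member, 9.6 kcal/mol, is lower than that for the 4-chlorophenyl member, 12.7 kcal/mol.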